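`NC(O)[N:5]=[C:6]=O.C[CH3:4]`

Question: what barrier does the addition of ethane across the N5-C6 double bond of this isocyanate have at two levels of theory, and what does that say for a next step of its class? The nitrogen N5 of the isocyanate group carries a carbon that bears an amino group, a hydroxyl group and a hydrogen; C6, next to N5, is doubly bonded to N5 and to an oxygen; in the partner, ethane, the carbon C4 bears a methyl group, H4 and two further hydrogens: `NC(O)[N:5]=[C:6]=O.C[CH3:4]>>C[CH2:4][C:6](=O)[NH:5]C(N)O`. The class of this step gathers steps that start from two molecules, drawn from a public data set and recomputed alike, in each of which, as here, a carbon-carbon bond forms, a hydrogen-nitrogen bond forms, a carbon-hydrogen bond breaks and a carbon-nitrogen double bond becomes a single bond. In the steps of one class the same bonds change and the same ones share an atom; the members have at most 10 non-hydrogen atoms. Both reactants are neutral as drawn, and neither holds a ring. Ethane gives up one of its carbon-hydrogen bonds: C4-H4 breaks. C4 attaches to the central carbon of the isocyanate group, and C4-C6 forms. H4 passes to the nitrogen, and N5-H4 forms. N5-C6 drops to a single bond. At the saddle point the reacting atoms C4, C6, N5 and H4 form a ring of four atoms. The product, `C[CH2:4][C:6](=O)[NH:5]C(N)O`, is an amide: C6 now bears an ethyl group, and N5 now bears the former H4.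

Gas phase, electronic energies, barriers from the separated molecules; the geometries come from B3LYP-D3(BJ)/def2-SVP. At B3LYP/def2-SVP this step's barrier is 69.9 kcal/mol, at B3LYP-D3(BJ)/def2-SVP 65.6 kcal/mol: a move by -4.3 kcal/mol. That move has a median of -4.4 kcal/mol in its class (76 steps computed alike) and runs from -6.0 kcal/mol to -3.3 kcal/mol in eight of ten: this step lies inside that span. What carries over to a next step computed alike is the barrier at B3LYP/def2-SVP plus the class's median, with an allowance of 1.6 kcal/mol, as an estimate of the barrier at B3LYP-D3(BJ)/def2-SVP: of the steps counted, eight of ten or more bear that out. On this step itself the barrier at B3LYP/def2-SVP lies 4.3 kcal/mol from the one at B3LYP-D3(BJ)/def2-SVP; the median added brings it to 65.5 kcal/mol, 0.1 kcal/mol away: within the allowance. This step is itself among the 76 steps counted.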